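`C(Cc1cc(OC)c(O[C@@]23C(OCO3)=CC([C@H](C[CH:1]=[CH2:8])C2)=O)cc1)=C.C1CCCC(C1)[C:7]#[N+:6][O-:2]`

At the transition state of this step, how far have the new bonds C8-C7 and C1-O2 come, and how high does the barrier lie? The reaction as drawn is `C(Cc1cc(OC)c(O[C@@]23C(OCO3)=CC([C@H](C[CH:1]=[CH2:8])C2)=O)cc1)=C.C1CCCC(C1)[C:7]#[N+:6][O-:2]>>c1(cc(ccc1O[C@]12C[C@@H](C[C@H:1]3[CH2:8][C:7](=[N:6][O:2]3)C3CCCCC3)C(=O)C=C1OCO2)CC=C)OC`. As drawn, the step is a cycloaddition of a nitrile oxide to a terminal alkene.

Begin with the structures. In the substrate the reacting alkene is C1-C8: C8 is a terminal methylene, and C1 bears a methylene link to the ring carbon next to the ketone. The other terminal alkene, the allyl chain on the aryl ring, is drawn unchanged on both sides. In the cyclohexyl nitrile oxide, C7 carries the cyclohexyl ring and is triply bonded to N6, and N6 carries O2, which has the formal negative charge. In the product, C8-C7 forms, C1-O2 closes, and C1-C8 becomes single. The new ring of the product has five members and bears the cyclohexyl group on its carbon that is double-bonded to nitrogen.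

This leaves several questions open. How long are C8-C7 and C1-O2 at the transition state? What bond order do they carry there, and what do C1-C8, C7-N6 and N6-O2 keep? Which partner gives up charge? The origin of both energies and geometries is OrbMol v2, which is a neural network potential. The potential aims to copy ωB97M-V/def2-TZVPD. Geometries and energies both include a correction from a small network trained on similar steps at the potential's target DFT level.

The saddle point shows a C8-C7 separation of 2.18 Å and C1-O2 at 2.29 Å at the transition state. Here, bond orders (Wiberg) and charges are from GFN2-xTB. The forming bonds appear as C8-C7 with a bond order of 0.27 at the saddle point and C1-O2 with a bond order of 0.18. Of the bonds present in the reactants, the same structure has C1-C8 with a bond order of 1.69, C7-N6 with a bond order of 2.11 and N6-O2 with a bond order of 1.34. On the question of charge, the substrate has given up electron density at the saddle point, and the cyclohexyl nitrile oxide has taken up electron density at the saddle point.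

Now the energies. For these, gas-phase electronic energy is meant, measured from the complex of the two partners. The calculation shows a 19.5 kcal/mol barrier for this step. On the product side stands a -44.9 kcal/mol reaction energy, from start to end of the path. The barrier starts from one arrangement and conformer of the partners, and a lower one may exist.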